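The groups at the reacting atoms stand in the drawing of the step, `C[C:5](=[O:1])[N:8](C)[SiH3:4]>>C/[C:5]([O:1][SiH3:4])=[N:8]\C`. On the left, in `C[C:5](=[O:1])[N:8](C)[SiH3:4]`, N8 carries three substituents: a methyl group, the silyl group built on Si4, and the carbonyl carbon C5. C5 in turn carries a methyl group and is drawn double to O1. Si4 bears three hydrogens besides its bond to N8, and no carbon group. O1 bears nothing beyond its bond to C5. The reactant is an amide whose nitrogen carries methyl and silyl groups, and it is an open chain, as is the product: no ring stands in the drawing on either side. Both molecules are drawn neutral, with no formal charge on any atom. On the right, in `C/[C:5]([O:1][SiH3:4])=[N:8]\C`, the same atoms stand in a new arrangement. Si4 now sits on O1, O1 is singly bonded to C5, and C5 is drawn double to N8. The methyl groups keep their places, one on C5 and one on N8. The product is an isomer of the reactant, a silyl imidate, and N8 now carries only its methyl group and C5.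

As drawn, from left to right, this step is a 1,3-shift of a silyl group from nitrogen to oxygen.

Two bonds to silicon define the step. Si4-O1 forms, a new bond between the silicon and the oxygen of the carbonyl group. Si4-N8 breaks, and the silyl group leaves the nitrogen. N8 and O1 each sit on C5, so the silyl group moves between two neighbours of one carbon, and it moves within one molecule: no second molecule is drawn on either side. The chain O1, C5, N8 stays connected in both drawings, and its bonds are redrawn: N8-C5 rises to a double bond and C5-O1 drops to a single bond. Neither methyl group takes part, and no bond to the hydrogens on Si4 stands among the changes. What the two drawings leave open is where on the path between them the saddle point falls, and how far the bonds have come there.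

How far a bond has come means the share that it has made of its change in Wiberg bond order between the path's two ends; energies are electronic, at B3LYP-D3(BJ)/def2-SVP, in the gas phase, counted from the minimum at the reactant end of the path. This step's barrier is 13.7 kcal/mol and its reaction energy +5.5 kcal/mol. The saddle point has Si4-O1 at 1.93 Å (bond order 0.46) and Si4-N8 at 2.02 Å (bond order 0.47). At the saddle point the two forming and breaking bonds have come 52% of their way on the mean; its class, 162 steps computed alike, has a median of 52%, with eight of ten from 48% to 54%: this step lies inside that span. These steps split at their median reaction energy, +4.6 kcal/mol: the less uphill half has its saddle points at a median of 50%, the other half at 53%: 3 points apart, the less uphill half the less far along, but step by step the tie is weak (a correlation of +0.47 between reaction energy and progress; under +0.50): in this class the two halves do not part clearly; this step is of the more uphill half. Three classes, computed alike and ordered by their median reaction energies, each with that median and, behind it, the median of how far the bonds have come at its saddle points: an allylboration of an aldehyde, 88 steps: -35.9 kcal/mol, 38%; a hetero-Diels-Alder reaction of a heterodiene with an alkene, 153 steps: -28.7 kcal/mol, 36%; this step's class, 162 steps: +4.6 kcal/mol, 52%. A next step of this step's class has 4 points to allow for around the class's median: eight of ten or more of its steps keep within that.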